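Take the reaction as drawn, `O=C(C(F)(F)F)[c:5]1nc[cH:2][n:6][n:8]1.COC(=O)CC[C:3]#[CH:7]>>COC(=O)CC[c:3]1[cH:2]cn[c:5](C(=O)C(F)(F)F)[cH:7]1.[N:6]#[N:8]`. When I look at a ring like this, I check what sits on the carbons that have to react. In the ring, C5 carries the trifluoroacetyl group and is bonded to N8. C2 carries a hydrogen and is bonded to N6, and N6 and N8 are neighbours. On the alkyne, C7 is the end carbon with its hydrogen, while C3 carries the two-carbon chain that ends in the methyl ester. Two bonds form, C5-C7 and C2-C3, and two break, C5-N8 and N6-C2. N6 and N8 stay bonded to each other and leave the ring as `N#N`. What remains is a six-membered ring with one nitrogen in it, `COC(=O)CC[c:3]1[cH:2]cn[c:5](C(=O)C(F)(F)F)[cH:7]1`. In that product, C7 and its hydrogen stand between the carbon with the ketone and the carbon with the ester chain.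

The step drawn here, read from left to right, is a Diels-Alder reaction of a triazine or pyridazine with an alkyne in which dinitrogen leaves in the same kinetic step. From the saddle point the path followed at this level leads down to the aromatic ring and dinitrogen and passes the bicyclic adduct's geometry without stopping at a minimum.

A chemist planning this reaction wants one number for the climb, and three questions come up at once. How high is it? Where does the count start? And how far does the figure move when the method changes?

For the energies, what follows is electronic energy at ωB97M-V/def2-TZVP on geometries from B3LYP-D3(BJ)/def2-SVP in the gas phase, with each barrier counted from the separated molecules, wherever nothing else is named. The calculation gives the two molecules a 19.7 kcal/mol barrier at ωB97M-V/def2-TZVP//B3LYP-D3(BJ)/def2-SVP in the gas phase, in electronic energy, above the separated molecules.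

The two molecules can also sit together as a complex at the reactant end of the path, and that minimum is a second place to start the count. Counted from there, the same saddle point carries a 29.4 kcal/mol barrier at ωB97M-V/def2-TZVP//B3LYP-D3(BJ)/def2-SVP in the gas phase, in electronic energy, above the complex of the two partners.

How far apart do the two starting points lie? Counted from the complex of the two partners the barrier in electronic energy at B3LYP-D3(BJ)/def2-SVP in the gas phase is 13.8 kcal/mol higher than counted from the separated molecules. The depth of the complex is no sharp number here: in a double-zeta basis close partners borrow each other's basis functions, and that lowers both the complex and the transition state by a few kcal/mol against the separated molecules.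

Now the method. The structures stay exactly as they were, and only the recipe for the energy changes. Keeping the structures of the saddle point and of the minima on both sides as B3LYP-D3(BJ)/def2-SVP gave them, the barrier in electronic energy above the separated molecules in the gas phase is 14.5 kcal/mol at B3LYP-D3(BJ)/def2-SVP, 26.5 kcal/mol at B3LYP/6-31G(d), 19.4 kcal/mol at B3LYP-D3(BJ)/def2-TZVP, 16.1 kcal/mol at PBE0-D3(BJ)/def2-TZVP and 19.7 kcal/mol at ωB97M-V/def2-TZVP.

Taking the changes one at a time, going from B3LYP-D3(BJ)/def2-SVP to B3LYP/6-31G(d)//B3LYP-D3(BJ)/def2-SVP, in electronic energy in the gas phase, raises the barrier, counted from the separated molecules, by 12.0 kcal/mol. Staying with the same functional family, going from B3LYP-D3(BJ)/def2-SVP to B3LYP-D3(BJ)/def2-TZVP//B3LYP-D3(BJ)/def2-SVP, in electronic energy in the gas phase, raises the barrier, counted from the separated molecules, by 4.9 kcal/mol. The remaining comparison is this one: going from B3LYP-D3(BJ)/def2-SVP to PBE0-D3(BJ)/def2-TZVP//B3LYP-D3(BJ)/def2-SVP, in electronic energy in the gas phase, raises the barrier, counted from the separated molecules, by 1.6 kcal/mol.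

And where does the step end up? The step has a reaction energy of -101.5 kcal/mol at ωB97M-V/def2-TZVP//B3LYP-D3(BJ)/def2-SVP in the gas phase, in electronic energy, between the minima at the two ends of the path. The geometry's own method gives a reaction energy of -97.7 kcal/mol at B3LYP-D3(BJ)/def2-SVP in the gas phase, in electronic energy, between the minima at the two ends of the path.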